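`C[B:7](C)[C@@H:8]1[CH:6]=[CH:9][C:3](c2cccc(C#N)c2)=[CH:5]1`

Start with the ring, which has five carbons. A dimethylboryl group sits on C8, the one ring carbon drawn with no double bond, and that carbon also carries a hydrogen. Its ring neighbours are C6 and C5. C6 is double-bonded to C9, and C5 is double-bonded to C3. C3 bears a benzene ring with a cyano group at the meta position, one ring atom away from C8 by way of C5. Here is the step as drawn: `C[B:7](C)[C@@H:8]1[CH:6]=[CH:9][C:3](c2cccc(C#N)c2)=[CH:5]1>>C[B:7](C)[C@H:6]1[CH:8]=[CH:5][C:3](c2cccc(C#N)c2)=[CH:9]1`.

Reading across the arrow, B7-C8 breaks and B7-C6 forms. C6-C9 and C3-C5 each drop to a single bond, while C8-C5 and C9-C3 each rise to a double bond. The step drawn here, read from left to right, is a [1,5]-sigmatropic shift of a boryl group around a cyclopentadiene ring. The two sides of this step are mirror images of one molecule, which a drawing without stereo marks does not show: the step is degenerate.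

The forecaster reasoned that the vacant p orbital on boron would let the group bind to C8 and C6 at once. It pictured a bridged transition state with boron over both carbons. The forecaster judged that the main cost would be partial loss of the carbon-boron bond. It reasoned that bonding to both carbons would offset that cost. The barrier was expected to sit well below that of a carbon or hydrogen group moving around the same ring. For the two ends, the forecaster reasoned that the boron-bearing carbon stood one carbon away from C3 on both sides. It concluded that both sides would be the same constitutional isomer. It expected them to lie at the same energy.

Now the height of the climb. Unless something else is named, an energy here is an electronic energy at ωB97M-V/def2-TZVP on geometries from B3LYP-D3(BJ)/def2-SVP in the gas phase, and a barrier is counted from the reactant at its lowest located minimum. For this shift the calculation arrives at a barrier in electronic energy above the reactant at its lowest located minimum at ωB97M-V/def2-TZVP//B3LYP-D3(BJ)/def2-SVP in the gas phase that comes to 4.0 kcal/mol. The blind forecast of 12.0 kcal/mol for the barrier in electronic energy above the reactant at its lowest located minimum at ωB97M-V/def2-TZVP//B3LYP-D3(BJ)/def2-SVP in the gas phase came out 8.0 kcal/mol too high.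

A synthetic chemist will next ask how much that figure depends on the method used for the energy. With the saddle point and the minima on both sides kept as optimised at B3LYP-D3(BJ)/def2-SVP, the barrier in electronic energy above the reactant at its lowest located minimum in the gas phase comes to 4.6 kcal/mol at B3LYP-D3(BJ)/def2-SVP, 5.1 kcal/mol at B3LYP/6-31G(d), 2.4 kcal/mol at M06-2X/6-31G(d), 2.9 kcal/mol at M06-2X/def2-TZVP and 4.0 kcal/mol at ωB97M-V/def2-TZVP. Each method can then be held against the one that supplied the geometries. Set against B3LYP-D3(BJ)/def2-SVP, B3LYP/6-31G(d)//B3LYP-D3(BJ)/def2-SVP moves the barrier, counted from the reactant at its lowest located minimum, by 0.5 kcal/mol, which counts as about the same, both in electronic energy in the gas phase. Set against B3LYP-D3(BJ)/def2-SVP, M06-2X/6-31G(d)//B3LYP-D3(BJ)/def2-SVP lowers the barrier, counted from the reactant at its lowest located minimum, by 2.2 kcal/mol, both in electronic energy in the gas phase. Set against B3LYP-D3(BJ)/def2-SVP, M06-2X/def2-TZVP//B3LYP-D3(BJ)/def2-SVP lowers the barrier, counted from the reactant at its lowest located minimum, by 1.7 kcal/mol, both in electronic energy in the gas phase.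

That leaves where the step ends up. The path closes with a reaction energy in electronic energy between the minima at the two ends of the path at ωB97M-V/def2-TZVP//B3LYP-D3(BJ)/def2-SVP in the gas phase that comes to 0.0 kcal/mol. The same path shows a reaction energy in electronic energy between the minima at the two ends of the path at B3LYP-D3(BJ)/def2-SVP in the gas phase that comes to 0.0 kcal/mol. The two sides have a reaction energy in electronic energy between the separate, relaxed molecules of the two sides at ωB97M-V/def2-TZVP//B3LYP-D3(BJ)/def2-SVP in the gas phase that comes to 0.0 kcal/mol. The blind forecast of 0.0 kcal/mol for the reaction energy in electronic energy between the separate, relaxed molecules of the two sides at ωB97M-V/def2-TZVP//B3LYP-D3(BJ)/def2-SVP in the gas phase came out exactly right, which counts as a hit.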